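`Cl[C:5]1=[CH:1][CH:8]=[CH:7]CC1.COC(=O)[CH:4]=[CH2:9]`

Let us start with the bonds. Two new bonds have to be made, C5-C9 and C7-C4, one at each end of the diene unit of `Cl[C:5]1=[CH:1][CH:8]=[CH:7]CC1`, and both go to the alkene carbons of `COC(=O)[CH:4]=[CH2:9]`. Inside the diene, C5-C1 drops to a single bond and C8-C7 drops to a single bond, while C1-C8 rises to a double bond. In the acrylate, C9-C4 drops to a single bond. C5 carries the chlorine, C4 carries the ester group, and what we draw at the end is the bicyclic `COC(=O)[C@H:4]1[C@H:7]2CC[C@:5](Cl)([CH:1]=[CH:8]2)[CH2:9]1`. At the saddle point the reacting atoms form a ring of six, the diene is s-cis, and the approach we look at is the exo one.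

Now we want to write a barrier next to the arrow, and here we have to slow down. Which kind of energy do we mean? And from where do we count? Let us fix a convention on the board: barriers are counted from the separated molecules; unless something else is named they are given in electronic energy, in the gas phase, at ωB97M-V/def2-TZVP//B3LYP-D3(BJ)/def2-SVP.

With that settled, the calculation finds an 18.2 kcal/mol barrier in electronic energy above the separated molecules at ωB97M-V/def2-TZVP//B3LYP-D3(BJ)/def2-SVP in the gas phase. This is the bare number, and we walk away from it one correction at a time. With the vibrational ground level included we have a 20.0 kcal/mol barrier in electronic energy with zero-point energy above the separated molecules at ωB97M-V/def2-TZVP//B3LYP-D3(BJ)/def2-SVP in the gas phase. The thermal step that comes next leaves us with a 19.2 kcal/mol barrier in enthalpy above the separated molecules at ωB97M-V/def2-TZVP//B3LYP-D3(BJ)/def2-SVP in the gas phase.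

Then the free energy. The free energy of activation is the difference in Gibbs energy between the transition state and the chosen starting point, and it is the quantity that enters the rate expression of transition state theory. For our saddle point it comes out as a 33.7 kcal/mol barrier in free energy (harmonic, 1 atm) above the separated molecules at ωB97M-V/def2-TZVP//B3LYP-D3(BJ)/def2-SVP in the gas phase. How do we treat the soft vibrations? Treated the other way, they lead to a 34.3 kcal/mol barrier in free energy (low modes after Grimme, 1 atm) above the separated molecules at ωB97M-V/def2-TZVP//B3LYP-D3(BJ)/def2-SVP in the gas phase. What about the standard state? Changing it in the harmonic treatment, we write a 31.8 kcal/mol barrier in free energy (harmonic, 1 M) above the separated molecules at ωB97M-V/def2-TZVP//B3LYP-D3(BJ)/def2-SVP in the gas phase, and with both changes made the board shows a 32.4 kcal/mol barrier in free energy (low modes after Grimme, 1 M) above the separated molecules at ωB97M-V/def2-TZVP//B3LYP-D3(BJ)/def2-SVP in the gas phase.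

Same saddle point all along. Now the second question, the starting point of the count. The two partners form a complex on the way in, and that complex is a zero of its own. Counted from it, the computed value is a 24.2 kcal/mol barrier in electronic energy above the complex of the two partners at ωB97M-V/def2-TZVP//B3LYP-D3(BJ)/def2-SVP in the gas phase. The free energy from that same complex is a 27.9 kcal/mol barrier in free energy (harmonic, 1 atm) above the complex of the two partners at ωB97M-V/def2-TZVP//B3LYP-D3(BJ)/def2-SVP in the gas phase. How far apart do the two zeros lie at the level of the geometries? There, counted from the complex of the two partners the barrier in electronic energy at B3LYP-D3(BJ)/def2-SVP in the gas phase is 9.1 kcal/mol higher than counted from the separated molecules. The depth of the complex is no sharp number here: in a double-zeta basis close partners borrow each other's basis functions, and that lowers both the complex and the transition state by a few kcal/mol against the separated molecules.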